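`C/[CH:3]=[N:8]\O.O=[CH:4][OH:5]`

The oxime carbon C3 carries a methyl group and a hydrogen and is double-bonded to N8, which carries a hydroxyl group. In formic acid, the formyl carbon C4 carries a doubly bonded oxygen, a hydrogen and the hydroxyl oxygen O5. The reaction as drawn is `C/[CH:3]=[N:8]\O.O=[CH:4][OH:5]>>C[CH:3]([N:8](O)[CH:4]=O)[OH:5]`. Reading the two sides against each other, N8-C4 forms, C3-O5 forms and C4-O5 breaks, while C3-N8 drops to a single bond. The atoms C3, N8, C4 and O5 make up a ring of four atoms at the transition state.

The forecaster reasoned that this four-center transition state would have no proton relay to assist it. It expected the pi bond between C3 and N8 to be given up as well. It concluded that the barrier would stand above those of proton-transfer rearrangements. The forecaster reasoned that the lone pair on N8 would make it the most nucleophilic site. C4 should be the most electrophilic one. N8-C4 was therefore expected to change first. Only then should C4-O5 loosen and O5 swing toward C3, with C3-O5 forming late. The forecaster concluded that the path would run in two stages under a single transition state. That transition state should sit near the middle of the path.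

Now for the path itself, from the reactant end. Unless something else is named, an energy here is an electronic energy at B3LYP-D3(BJ)/def2-SVP in the gas phase, and a barrier is counted from the complex of the two partners. Bond orders are Wiberg bond orders in the IAO basis. The atoms to watch are N8, C4 and O5: at 1% of the stretch of the path in which the bonds change the electronic energy at B3LYP-D3(BJ)/def2-SVP in the gas phase is 16.4 kcal/mol above the complex of the two partners, with N8-C4 at 2.30 Å (bond order 0.09), C3-O5 at 2.76 Å (0.00), C4-O5 at 1.35 Å (1.10).

Where does the transition state lie? The transition state comes at 55% of the stretch of the path in which the bonds change. The blind forecast that the transition state would be central holds: judged by how far the bond changes have come, the transition state is central. Back at N8, C4 and O5, the calculation finds that at 55% of the stretch of the path in which the bonds change the electronic energy at B3LYP-D3(BJ)/def2-SVP in the gas phase is 58.6 kcal/mol above the complex of the two partners, with N8-C4 at 1.58 Å (bond order 0.75), C3-O5 at 1.97 Å (0.38), C4-O5 at 1.73 Å (0.55). The point at 55% of that stretch is not the path's end: its energy stands 54.2 kcal/mol above the minimum at the product end of the path. The step as a whole carries a 4.4 kcal/mol reaction energy in electronic energy between the minima at the two ends of the path at B3LYP-D3(BJ)/def2-SVP in the gas phase.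

How high is the climb? The computed answer is a 58.6 kcal/mol barrier in electronic energy above the complex of the two partners at B3LYP-D3(BJ)/def2-SVP in the gas phase. Right beside it stands a 56.3 kcal/mol barrier in electronic energy above the complex of the two partners at ωB97M-V/def2-TZVP//B3LYP-D3(BJ)/def2-SVP in the gas phase. On the height of the climb, the blind forecast of 37.0 kcal/mol for the barrier in electronic energy above the complex of the two partners at B3LYP-D3(BJ)/def2-SVP in the gas phase came out 21.6 kcal/mol too low.

Do the bonds change together or one after the other? The blind forecast that the path would run in two stages does not hold: along the path the bonds change in one stage. Where does each bond reach the midpoint of its change? N8-C4 reaches half of its change at 44% of the stretch of the path in which the bonds change, C4-O5 reaches half of its change at 52% of that stretch, and C3-O5 reaches half of its change at 60% of that stretch. As for the sequence of the two new bonds, the blind forecast that N8-C4 would change before C3-O5 along the path has the numbers leaning in its favor: they put N8-C4 ahead, though not by enough on every measure for a firm call. Comparing the two new bonds, at the transition state, N8-C4 is further along than C3-O5.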